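`CC(=O)Oc1cccc[c:1]1[O:3]/[C:4](C)=[N:7]/C>>CC(=O)Oc1cccc[c:1]1[N:7](C)[C:4](C)=[O:3]`

`CCC(=O)c1cccc[c:1]1[O:3]/[C:4](C)=[N:7]/C>>CCC(=O)c1cccc[c:1]1[N:7](C)[C:4](C)=[O:3]`

Read from left to right, both reactions drawn here are of one class: each is a Chapman rearrangement.

The two structures differ in one group: the acetoxy member carries an acetoxy group on its benzene ring where the propanoyl member carries a propanoyl group. In each, this group stands on the ring carbon next to C1, beside the reacting atoms, and it holds none of the labelled atoms itself. The acetoxy group is joined to that ring carbon through its ester oxygen, the propanoyl group through its carbonyl carbon.

Each reactant is an aryl imidate. O3 links the ring carbon C1 to C4; C4 bears a methyl group and is double-bonded to N7, which bears a methyl group of its own.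

The bond changes are the same in the two reactions. The new bond C1-N7 forms and C1-O3 breaks. C4-N7 drops to a single bond, and O3-C4 rises to a double bond. The ring thereby passes from oxygen to nitrogen, and no bond of the acetoxy or propanoyl group changes.

Each product is a tertiary amide: N7 bears the ring, its methyl group and an acetyl group made up of C4, O3 and the methyl group on C4. The product of the acetoxy member is also an aryl ester, and that of the propanoyl member is also an aryl ketone.

The two barriers have one kind of zero: the reactant at its lowest located minimum; every barrier below is an electronic energy at B3LYP-D3(BJ)/def2-SVP; the energies in both media rest on the geometries optimised in the gas phase; no lower barrier is named where the two lie within 1.0 kcal/mol.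

For the acetoxy member the barrier in the gas phase is 39.7 kcal/mol, for the propanoyl member it is 33.7 kcal/mol; the propanoyl member's is the lower by 6.0 kcal/mol.

The barriers in a conductor-like polarizable continuum model of acetonitrile are 37.9 kcal/mol for the acetoxy member and 33.2 kcal/mol for the propanoyl member; between the two lies a gap of 4.7 kcal/mol, the propanoyl member being the lower.

Set against the gas phase, the conductor-like model of acetonitrile moves the acetoxy member's barrier by -1.8 kcal/mol and the propanoyl member's by -0.5 kcal/mol; the gap, the propanoyl member's barrier less the acetoxy member's, goes from -6.0 kcal/mol to -4.7 kcal/mol: a move of 1.3 kcal/mol.

Among 178 counted pairs that 132 reactions of the class form, by size, the median move is 2.1 kcal/mol for a barrier and 0.7 kcal/mol for a gap, and eight gaps of ten move by 1.6 kcal/mol or less; where the gap is called in the gas phase, in 99 pairs, the order holds in the conductor-like model of acetonitrile in 77, turns in none and is too close to call in 22; the count holds this pair too.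

Should a further pair of this class come up, the gap in the gas phase stands for the gap in the conductor-like model of acetonitrile, give or take 1.6 kcal/mol in eight cases of ten; a barrier by itself moves by 2.1 kcal/mol in the median, at least twice as far as a gap (0.7 kcal/mol); the 1.6 kcal/mol comes from the spread of the gaps' moves and holds nothing of the error of the continuum model.

This pair's own move of the gap, 1.3 kcal/mol, lies within the 1.6 kcal/mol of eight in ten; the pair's order holds: the propanoyl member has the lower barrier in the gas phase and in the conductor-like model of acetonitrile.

How often such an estimate holds was counted on some computed cases of the class; for further cases it may hold less often.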